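Notes to self on the formyl shift in `C/[N:1]=[C:8](/C)[N:4](O)[CH:5]=O>>C[N:1]([CH:5]=O)/[C:8](C)=[N:4]\O`.

The forecaster thought at once of an intramolecular acyl transfer. Reading the drawing: the formyl carbon C5 sits on N4, the nitrogen that bears the hydroxyl group, and ends on N1, the nitrogen that bears a methyl group. C8 is the carbon between the two nitrogens. N1-C5 forms and C5-N4 breaks. N1-C8 drops to a single bond, and C8-N4 rises to a double bond.

The forecaster pictured the lone pair of N1 adding to C5 while the link from C5 to N4 lengthens, all within one ring of the four reacting atoms. It reasoned that such a small ring should make the shift costly, and it expected some relief from the reactivity of a formyl carbon toward an imine nitrogen. The forecaster argued that the hydroxyl group should make N4 a good leaving nitrogen, and that the oxime in the product should be a stable arrangement. On the geometry, the forecaster reasoned that the two partial bonds to the migrating carbon could not differ greatly inside that ring. It expected the breaking bond to be a little shorter than the forming one. For the position on the path the forecaster judged that the transition state would be central.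

Now what the calculation has. The reacting atoms N1, C8, N4 and C5 form a ring of four atoms at the saddle point, which carries a single imaginary frequency of 370i cm-1. As starting and end marks for the migrating carbon I note C5-N4 at 1.38 Å at the reactant end of the path and N1-C5 at 1.38 Å at the product end of the path.

The new bond comes up as the opening item. The optimised saddle point has N1-C5 at 2.18 Å at the transition state. The forecast of 1.95 Å for N1-C5 is 0.23 Å shorter than the calculated value.

Then the bond that is given up. In the same structure I find C5-N4 at 2.13 Å. For this length, the forecast of 1.85 Å for C5-N4 is 0.28 Å shorter than the calculated value.

Next question: how far has each bond come? A convention to fix beforehand: bond orders are Wiberg bond orders in the IAO basis and charges are IAO charges, at B3LYP-D3(BJ)/def2-SVP. By that count N1-C5 has made 20% of its change in bond order at the transition state, while C5-N4 has made 78% of its change in bond order. On average the two forming and breaking bonds stand at 49% of their change in bond order. The amidine frame shows a bond order of 1.20 for C8-N4 and a bond order of 1.31 for N1-C8. Where that places the saddle point: the blind forecast that the transition state would be central holds: this is a central transition state.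

Charges on the three atoms, reactant beside saddle point. C5 goes from C5 with a charge of 0.30 e at the reactant end of the path to C5 with a charge of 0.31 e at the transition state. For the leaving nitrogen the pair is N4 with a charge of -0.05 e at the reactant end of the path and N4 with a charge of -0.21 e at the transition state. For the receiving nitrogen it is N1 with a charge of -0.27 e at the reactant end of the path and N1 with a charge of -0.36 e at the transition state.

Energies remain. The convention for them: what follows is electronic energy at M06-2X/def2-TZVP on geometries from B3LYP-D3(BJ)/def2-SVP in the gas phase wherever nothing else is named, with each barrier counted from the minimum at the reactant end of the path. Between the two ends the calculation finds a -12.1 kcal/mol reaction energy in electronic energy between the minima at the two ends of the path at M06-2X/def2-TZVP//B3LYP-D3(BJ)/def2-SVP in the gas phase. The climb to the saddle point is a barrier in electronic energy above the minimum at the reactant end of the path at M06-2X/def2-TZVP//B3LYP-D3(BJ)/def2-SVP in the gas phase that comes to 63.4 kcal/mol. The blind forecast of 31.0 kcal/mol for the barrier in electronic energy above the minimum at the reactant end of the path at M06-2X/def2-TZVP//B3LYP-D3(BJ)/def2-SVP in the gas phase lies 32.4 kcal/mol under the calculated value.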